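The forecaster had the two drawn molecules, the drawn product, and the list of bonds that change. It had no geometry of the saddle point, no energy, no bond order and no charge.

What do the drawings say? To begin with the names, partner A is `[CH:3]#[N+:7][NH-:4]`, which bears C3, N4 and N7, and partner B is `[CH2:1]=[CH:2]COC`, which bears C1 and C2. In partner A the three labelled atoms stand in a row, C3 joined to N7 and N7 joined to N4, with a formal positive charge on N7 and a formal negative charge on N4. In partner B the double bond lies between the terminal methylene carbon C1 and C2, and C2 bears the methoxymethyl group. The product is `COC[C@@H:2]1[CH2:1][CH:3]=[N:7][NH:4]1`, a ring of five atoms. To reach it, C3-C1 forms and N4-C2 forms, and the reacting atoms close a ring of five atoms at the saddle point.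

How high did the forecaster think the climb would be? The forecaster judged partner A to be a very reactive dipole with no substituents to temper it. It reasoned that the ring closure should release a great deal of energy. From these two points the forecaster expected a barrier at the low end.

Where on the path was the saddle point expected? The forecaster reasoned that so reactive a dipole and so strong a release of energy should place the transition state early. Both new bonds should then still be long there.

Which of the two distances was expected to be the shorter one? The forecaster thought the carbon end of the dipole would engage the unsubstituted alkene carbon more readily. It reasoned that the substituted carbon would be slower to accept the nitrogen. The carbon-carbon contact was therefore expected to be the shorter one, and the nitrogen-carbon contact was expected to be the longer one.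

Now the geometry of the optimised saddle point. On the carbon side it shows C3-C1 at 2.32 Å at the transition state, against C3-C1 at 1.51 Å at the product end of the path. The blind forecast of 2.20 Å for C3-C1 at the transition state was 0.12 Å too short, which counts as a hit.

The nitrogen side is next. There the same structure has N4-C2 at 2.43 Å, and the finished ring has N4-C2 at 1.48 Å at the product end of the path. For this second contact, the blind forecast of 2.50 Å for N4-C2 at the transition state was 0.07 Å too long, which counts as a hit.

How far have the bonds come in terms of electrons? A word on terms: by bond order is meant the Wiberg bond order in the IAO basis, by charge the IAO charge, at B3LYP-D3(BJ)/def2-SVP. Within the calculation, C3-C1 stands at 26% of its change in bond order at the transition state, and N4-C2 stands at 21% of its change in bond order. For the pair, the two forming bonds have made 24% of their change in bond order on average. As to the place of the saddle point on the path, the blind forecast that the transition state would be early holds: this is an early transition state.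

What does the approach cost each molecule? The convention comes in here: unless something else is named, an energy here is an electronic energy with zero-point energy at ωB97M-V/def2-TZVP on geometries from B3LYP-D3(BJ)/def2-SVP in the gas phase, and a barrier is counted from the separated molecules. Bending the two molecules into their shapes at the saddle point is priced separately, and the electronic distortion energy of partner A at B3LYP-D3(BJ)/def2-SVP in the gas phase, 10.7 kcal/mol, is larger than that of partner B, 4.0 kcal/mol. The balance with the attraction between them is this: the 10.7 kcal/mol of electronic energy to distort partner A, the 4.0 kcal/mol of electronic energy to distort partner B and the electronic interaction energy of -10.9 kcal/mol between them add up to the barrier of 3.8 kcal/mol in electronic energy above the separated molecules at B3LYP-D3(BJ)/def2-SVP in the gas phase.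

What lies at the end of the path? The calculation finds a reaction energy in electronic energy with zero-point energy between the separate, relaxed molecules of the two sides at ωB97M-V/def2-TZVP//B3LYP-D3(BJ)/def2-SVP in the gas phase that comes to -64.3 kcal/mol.

The remaining question is the height of the climb itself. The saddle point corresponds to a barrier of 8.7 kcal/mol in electronic energy with zero-point energy above the separated molecules at ωB97M-V/def2-TZVP//B3LYP-D3(BJ)/def2-SVP in the gas phase. The blind forecast of 8.5 kcal/mol for the barrier in electronic energy with zero-point energy above the separated molecules at ωB97M-V/def2-TZVP//B3LYP-D3(BJ)/def2-SVP in the gas phase was 0.2 kcal/mol too low, which counts as a hit.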